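`O=[N+]([O-])/[CH:7]=[CH:3]/[CH:8]=[CH2:5].O=C1C[C:2](=[CH2:4])C(=O)O1`

The ring to watch has six atoms, C2, C4, C7, C3, C8 and C5, and all the bond changes happen on it: `O=[N+]([O-])/[CH:7]=[CH:3]/[CH:8]=[CH2:5].O=C1C[C:2](=[CH2:4])C(=O)O1>>O=C1C[C@:2]2(C(=O)O1)[CH2:5][CH:8]=[CH:3][C@@H:7]([N+](=O)[O-])[CH2:4]2`. One molecule is a diene, an open chain of four carbons with its double bonds at C7-C3 and C5-C8, joined through the single bond C3-C8. C7, one end of the chain, carries a nitro group and one hydrogen; C5, the other end, is a bare methylene. The other molecule is a cyclic anhydride, a five-membered ring in which a ring oxygen links two carbonyl carbons. C2 sits in that ring, bonded directly to one of the carbonyl carbons and to a ring methylene. Its double bond, C2-C4, runs out of the ring to a methylene end, C4. The two molecules join at both chain ends: C5-C2 forms and C7-C4 forms, on the endo path. In the same step, C2-C4, C5-C8 and C3-C7 each drop to a single bond, and C8-C3 rises to a double bond. New in the product is a ring of six carbons that shares C2 with the anhydride ring. C2 now bears four carbons, and C7 bears the nitro group, one hydrogen and two ring carbons.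

A card (the numbers of one class's reactions, counted together) of this reaction's class rests on 32 reactions that we have computed ourselves; each is, as drawn, a Diels-Alder reaction; they all pair itaconic anhydride with a 1-substituted or 2-substituted open-chain diene, or a monosubstituted or 1,1-disubstituted alkene with a 2-substituted one; of each the card counts the path that puts the dienophile's carbonyl group on its double bond endo (under the diene, towards its two inner carbons) and places the carbon that bears it 1,3 to the diene's substituted carbon on the new ring. Energies are electronic energies at ωB97M-V/def2-TZVP//B3LYP-D3(BJ)/def2-SVP in the gas phase; a barrier counts from the separated molecules. On the card the middle eight tenths of the barriers run from 14.7 kcal/mol to 19.2 kcal/mol, around a median of 17.0 kcal/mol. On its own members, one left out at a time, the card's estimate errs by 1.8 kcal/mol on the mean and stays within two kcal/mol for 59% of them. The card's estimate for this reaction, made without it, comes to 16.7 kcal/mol. This reaction's calculated barrier is 17.6 kcal/mol. Held against the range that eight in ten of the card's barriers fill, this barrier lies inside it. At 0.9 kcal/mol too low, the estimate's miss is smaller than the card's mean error of 1.8 kcal/mol. For the two forming bonds the card keeps two counts: one of the shorter and one of the longer in each reaction; at the saddle point, eight of ten of the card's reactions show the shorter forming bond (C7-C4 here) at 2.03 Å to 2.13 Å; estimate 2.09 Å, calculation 2.11 Å; eight of ten of the card's reactions show the longer forming bond (C5-C2 here) at 2.41 Å to 2.57 Å; estimate 2.48 Å, calculation 2.42 Å.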